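Let us begin with what the forecaster could see: the two structures, the list of bonds that change, the level and the medium. What it could not see is any number from the calculation, so we stand where it stood and draw the step on the board: `C[C:6]1(C)[C:4](=O)[CH:3]=[C:5]1C(F)F>>C[C:6](C)=[C:5](C(F)F)[CH:3]=[C:4]=O`.

As drawn, from left to right, this step is an electrocyclic ring opening of a cyclobutenone to a vinylketene.

We read the left side slowly. The ring has four atoms: C3, C4, C5 and C6. C4 carries the carbonyl oxygen, C6 carries two methyl groups, C5 carries the difluoromethyl group, and C3 keeps its one hydrogen. The ring double bond lies between C3 and C5. On the right side the ring is gone: C4-C6 breaks, C5-C6 rises to a double bond, C4-C3 rises to a double bond, and C3-C5 drops to a single bond.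

Now we follow the forecaster's reasoning. The forecaster reasoned that the two methyl groups on C6 should help. It expected them to stabilise the partial positive and radical character developing at C6 as the bond loosens. The forecaster judged that these methyl groups would reduce the barrier of the opening. The forecaster thought that the difluoromethyl group on C5 would polarise the breaking bond without changing the nature of the step. The forecaster assumed that the open, conjugated product would lie close in energy to the reactant. The forecaster concluded that the transition state should be central, balanced between reactant and product, with the breaking C4-C6 bond stretched.

With that on the board, we turn to the calculation, and we fix our convention for energies. Barriers are counted from the reactant at its lowest located minimum; unless something else is named they are given in electronic energy, in the gas phase, at ωB97M-V/def2-TZVP//B3LYP-D3(BJ)/def2-SVP.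

How high is the climb to the saddle point? The calculation gives a barrier of 31.8 kcal/mol in electronic energy above the reactant at its lowest located minimum at ωB97M-V/def2-TZVP//B3LYP-D3(BJ)/def2-SVP in the gas phase. The blind forecast of 27.0 kcal/mol for the barrier in electronic energy above the reactant at its lowest located minimum at ωB97M-V/def2-TZVP//B3LYP-D3(BJ)/def2-SVP in the gas phase came out 4.8 kcal/mol too low.

Next comes the one bond that breaks outright. For this bond we write down a C4-C6 distance of 1.57 Å at the reactant end of the path and then a C4-C6 distance of 2.10 Å at the transition state. The forecast of 2.10 Å for C4-C6 came out exactly right, which counts as a hit.

What does the path look like between its two ends? The path runs in one stage.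

For the remaining question we need one more convention. By bond order is meant the Wiberg bond order in the IAO basis, by charge the IAO charge, at B3LYP-D3(BJ)/def2-SVP.

How far has each bond come at the saddle point? The breaking bond stands at a C4-C6 bond order of 0.41 at the transition state, and C4-C6 has made 58% of its change in bond order. Across the other three bonds we write a C4-C3 bond order of 1.33, a C5-C6 bond order of 1.28 and a C3-C5 bond order of 1.39.

That leaves the look of the transition state. The blind forecast that the transition state would be central holds: this is a central transition state.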